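`CC(C)/[CH:9]=[S+:8]/[O-:4].C[C:1]#[C:5]Br>>CC(C)[C@@H:9]1[S:8][O:4][C:1](C)=[C:5]1Br`

`Fc1ccc(/[CH:9]=[S+:8]/[O-:4])cc1.C[C:1]#[C:5]Br>>C[C:1]1=[C:5](Br)[C@H:9](c2ccc(F)cc2)[S:8][O:4]1`

The two reactions drawn here belong to one class: read from left to right, each is a 1,3-dipolar cycloaddition of a sulfine (a thiocarbonyl oxide) to an alkyne.

Both reactions share the alkyne and the reacting skeleton of the sulfine. The alkyne carries a methyl group on C1 and a bromine atom on C5, and these two carbons are joined by a triple bond. The sulfine in each member has a chain of three atoms: C9, doubly bonded to S8, and O4, singly bonded to S8, with a formal positive charge on S8 and a formal negative charge on O4. C9 also bears one hydrogen. In both the isopropyl member and the 4-fluorophenyl member, two new bonds form: C9-C5 and O4-C1. As drawn, no bond breaks: C9-S8 drops to a single bond, and the C1-C5 triple bond becomes a double bond. The one group that is changed sits directly on C9, an atom that receives a new bond. It is an isopropyl group, attached through its central carbon, in the isopropyl member, and a benzene ring with fluorine para to C9 in the 4-fluorophenyl member. Each product is a neutral five-membered ring of C9, S8, O4, C1 and C5, with a double bond between C1 and C5. The methyl group is on C1, the bromine atom on C5, and the varied group on C9.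

A gap is called only where it is larger than 1.0 kcal/mol; both members' barriers are counted from the separated molecules; electronic energy and the gas phase hold for every barrier here; no structure is optimised anew for either level: the geometries are those of B3LYP-D3(BJ)/def2-SVP.

At B3LYP-D3(BJ)/def2-SVP one finds a barrier of 9.5 kcal/mol for the isopropyl member and of 8.2 kcal/mol for the 4-fluorophenyl member; between the two lies a gap of 1.3 kcal/mol, the 4-fluorophenyl member being the lower.

At B3LYP-D3(BJ)/def2-TZVP the barrier is 17.2 kcal/mol for the isopropyl member and 15.0 kcal/mol for the 4-fluorophenyl member, a gap of 2.2 kcal/mol with the 4-fluorophenyl member as the lower.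

The isopropyl member's barrier moves by +7.7 kcal/mol from B3LYP-D3(BJ)/def2-SVP to B3LYP-D3(BJ)/def2-TZVP, the 4-fluorophenyl member's by +6.8 kcal/mol; taken as the 4-fluorophenyl member's barrier less the isopropyl member's, the gap is -1.3 kcal/mol at B3LYP-D3(BJ)/def2-SVP and -2.2 kcal/mol at B3LYP-D3(BJ)/def2-TZVP, a move of 0.9 kcal/mol.

Among 562 counted pairs that 457 reactions of the class form, the median size of a barrier's move is 8.1 kcal/mol, that of a gap's move 0.6 kcal/mol; 1.0 kcal/mol or less holds for eight of ten gaps; among the 276 pairs with a called gap at B3LYP-D3(BJ)/def2-SVP the order is the same at B3LYP-D3(BJ)/def2-TZVP for 217, the other way round for none and too close to call for 59; the count holds this pair too.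

For a further pair of this class, carry the gap over from B3LYP-D3(BJ)/def2-SVP to B3LYP-D3(BJ)/def2-TZVP unchanged and allow 1.0 kcal/mol, which covers eight cases of ten; a barrier by itself moves by 8.1 kcal/mol in the median, at least twice as far as a gap (0.6 kcal/mol); how true either level is lies outside these numbers.

Worked on this pair: a move of 0.9 kcal/mol, within the 1.0 kcal/mol that eight of ten keep; and the order stands: the lower barrier is the 4-fluorophenyl member's at B3LYP-D3(BJ)/def2-SVP and at B3LYP-D3(BJ)/def2-TZVP.

How often such an estimate holds was counted on some computed cases of the class; for further cases it may hold less often.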